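In `C1CC1[N+:3](=[CH2:4])[O-:7].C[N:2]=[CH2:9]>>C[N:2]1[CH2:4][N:3](C2CC2)[O:7][CH2:9]1`, the bonds to be made are C4-N2 and O7-C9. As drawn, from left to right, this step is a 1,3-dipolar cycloaddition of a nitrone to an imine. The nitrone supplies three of the atoms concerned: C4, N3 and O7. C4 is a methylene end, bearing two hydrogens, and it is double-bonded to N3. N3 carries the formal positive charge and also bears a cyclopropyl group, whose three-membered carbon ring stays untouched in the change as drawn. O7 is singly bonded to N3, has no other partner, and carries the formal negative charge. The imine supplies the other two atoms, N2 and C9. N2 bears a methyl group and a lone pair and is double-bonded to C9, another methylene end with two hydrogens. The imine has no formal charges. The labels pair the ends across the two molecules: the nitrone carbon C4 bonds to the imine nitrogen N2, and the nitrone oxygen O7 bonds to the imine carbon C9. C4-N3 drops to a single bond, and N2-C9 drops to a single bond. As drawn, no bond breaks outright. In the calculation the transition state is exo, and at this saddle point the reacting atoms form a ring of five atoms. The product `C[N:2]1[CH2:9][O:7][N:3](C2CC2)[CH2:4]1` is a neutral, saturated five-membered ring closed by the new C4-N2 and O7-C9 bonds: N2 now bears its methyl group and two ring bonds, N3 keeps its cyclopropyl group and has lost its formal charge, and O7 is uncharged and bonded to both N3 and C9. C4 and C9 are now ring methylene groups, each lying between two heteroatoms. Counted from the separated molecules: electronic energies, gas phase, geometries from B3LYP-D3(BJ)/def2-SVP throughout. This step's barrier is 12.2 kcal/mol at B3LYP-D3(BJ)/def2-SVP and 15.6 kcal/mol at B3LYP-D3(BJ)/def2-TZVP: it moves by +3.4 kcal/mol. Over 56 steps of the class, computed alike, that change has a median of +5.1 kcal/mol; its middle eight tenths run from +4.1 kcal/mol to +6.5 kcal/mol: this step lies under the lower end of that span. For a next step of this class computed alike: add the class's median to the barrier at B3LYP-D3(BJ)/def2-SVP and allow for 1.4 kcal/mol: in eight of ten or more of these steps the sum lay that near the barrier at B3LYP-D3(BJ)/def2-TZVP. This step's own sum, 17.3 kcal/mol, misses its barrier at B3LYP-D3(BJ)/def2-TZVP by 1.7 kcal/mol: more than the allowance; taken as it is, the barrier at B3LYP-D3(BJ)/def2-SVP misses that at B3LYP-D3(BJ)/def2-TZVP by 3.4 kcal/mol; this step is itself among the 56 steps counted.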